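`[CH2:9]=[CH:5][CH:8]=[CH2:3].C1CC1[C:1](C1CC1)=[S:2]`

Two bonds have to be made, C9-C1 and C3-S2, in the reaction `[CH2:9]=[CH:5][CH:8]=[CH2:3].C1CC1[C:1](C1CC1)=[S:2]>>C1CC1[C:1]1(C2CC2)[CH2:9][CH:5]=[CH:8][CH2:3][S:2]1`. As drawn, from left to right, this step is a hetero-Diels-Alder reaction of a diene with a thiocarbonyl compound. The diene is unsubstituted butadiene, a chain of four carbons with the methylene ends C9 and C3 and the inner carbons C5 and C8, each of which bears one hydrogen. Its double bonds are C9-C5 and C8-C3, and the single bond C5-C8 joins them. The thiocarbonyl partner has its double bond between C1 and S2, and two cyclopropyl groups stand on C1. The methylene end C9 forms a new bond to the thiocarbonyl carbon C1, and the methylene end C3 forms a new bond to the sulfur atom S2. C9-C5 and C8-C3 each drop to a single bond, C5-C8 rises to a double bond, and C1-S2 drops to a single bond. The new ring has six atoms, with sulfur as its one heteroatom, and S2 now bears two carbons, C1 and C3. Barriers from the separated molecules, in electronic energy, in the gas phase, on geometries optimised at B3LYP-D3(BJ)/def2-SVP. The barrier of this step: 16.1 kcal/mol at M06-2X/def2-TZVP; 16.7 kcal/mol at ωB97M-V/def2-TZVP; the move, +0.6 kcal/mol. Among the 148 steps of its class computed alike the median move is +0.6 kcal/mol; between -0.5 kcal/mol and +1.2 kcal/mol lie eight of ten: this step lies inside that span. The allowance is larger than the size of the class's median move, +0.6 kcal/mol, and carries more weight; take the barrier at M06-2X/def2-TZVP of a next step computed alike and add the median of its class; the barrier at ωB97M-V/def2-TZVP should lie within 1.1 kcal/mol of that: of the steps counted, eight of ten or more bear that out. The bare distance between this step's two barriers is 0.6 kcal/mol; once the median is added the distance is 0.0 kcal/mol (the sum: 16.7 kcal/mol): within the allowance. This step is itself among the 148 steps counted.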